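Student: How high is the barrier when these two molecules close a ring, and what does the saddle point look like?

Let us begin with what the forecaster could see, and what not. It had the drawn structures, the list of bonds that change, the endo shape with the ester carbonyl group s-cis to the reacting double bond beside it, and the level of theory. It had no energy, no length and no bond order from the calculation. The reaction is `CC(=O)[N-:1][N+:5](C)=[CH2:9].COC(=O)[CH:8]=[CH2:4]>>COC(=O)[C@H:8]1[CH2:9][N:5](C)[N:1](C(C)=O)[CH2:4]1`, and partner A is `[CH2:9]=[N+:5](C)[N-:1]C(C)=O`, which bears N1, N5 and C9, and partner B is `[CH2:4]=[CH:8]C(=O)OC`, which bears C4 and C8. As drawn, N1 carries a formal negative charge and an acetyl group, N5 carries a formal positive charge and a methyl group, and C9 is a methylene end. In the other molecule C4 is the terminal methylene carbon and C8 bears the ester group. C9-C8 forms and N1-C4 forms, so the product holds a five-membered ring.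

The forecaster reasoned that C4 should be the electrophilic end of the alkene, and that C8 should be the less electrophilic end. It reasoned that N1 would remain the more nucleophilic terminus even with the acetyl group drawing on its charge. The forecaster concluded that N1-C4 should be the shorter of the two new contacts at the saddle point, and that C9-C8 should be the more stretched one. For the barrier, the forecaster thought that the acetyl group would stabilise the starting molecule and add to the cost, while it judged the acrylate to be a good partner. The forecaster argued that two strong single bonds would replace a weak pi system, so it expected a strongly exothermic step. The forecaster inferred that the saddle point should be early.

Now to the calculated geometry, one bond at a time. The optimised saddle point has C9-C8 measuring 2.41 Å at the transition state. The forecast of 2.40 Å for C9-C8 was 0.01 Å too short, which counts as a hit. The other new contact appears as N1-C4 measuring 2.10 Å. On this second length, the forecast of 2.10 Å for N1-C4 was exactly right, which counts as a hit.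

Next comes the question of how far the bonding has come at that point. A word on definitions is needed here: the bond orders are of Wiberg's kind, in the IAO basis and the charges are IAO charges, at B3LYP-D3(BJ)/def2-SVP. By that measure, C9-C8 has covered 23% of the way to its product bond order at the transition state, and N1-C4 has covered 34% of the way to its product bond order. Across the pair, on average the two forming bonds stand at 29% of their change in bond order. As for the position of the saddle point along the path, the blind forecast that the transition state would be early holds: this is an early transition state.

That leaves the energies, and they need a convention: what follows is electronic energy at ωB97M-V/def2-TZVP on geometries from B3LYP-D3(BJ)/def2-SVP in the gas phase wherever nothing else is named, with each barrier counted from the separated molecules. The ring closure comes with a -48.6 kcal/mol reaction energy in electronic energy between the separate, relaxed molecules of the two sides at ωB97M-V/def2-TZVP//B3LYP-D3(BJ)/def2-SVP in the gas phase. For the climb to the saddle point the calculation finds a 4.6 kcal/mol barrier in electronic energy above the separated molecules at ωB97M-V/def2-TZVP//B3LYP-D3(BJ)/def2-SVP in the gas phase. The blind forecast of 11.0 kcal/mol for the barrier in electronic energy above the separated molecules at ωB97M-V/def2-TZVP//B3LYP-D3(BJ)/def2-SVP in the gas phase was 6.4 kcal/mol too high.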